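`[F:3][C:8][F:5].CC(C)(c1ccc(Cl)cc1)[C:4]#[CH:9]`

What actually happens, bond by bond, when this carbene meets this alkyne?

Let us take it patiently, and read the structures before any number. C8 carries two fluorine atoms, F3 and F5, and those are its only neighbours. C4 and C9 are the two ends of the triple bond. C9 bears a hydrogen, and C4 bears a carbon with two methyl groups and a chlorophenyl ring. The reaction as drawn is `[F:3][C:8][F:5].CC(C)(c1ccc(Cl)cc1)[C:4]#[CH:9]>>CC(C)(c1ccc(Cl)cc1)[C:4]1=[CH:9][C@:8]1([F:3])[F:5]`. As drawn, from left to right, this step is an addition of a singlet carbene to an alkyne (a cyclopropene forms). Two bonds form, C8-C9 and C8-C4, and a ring closes through C8, C9 and C4. C9-C4 is triple on the left and drawn double in that ring.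

Here is what a forecaster who saw only these structures expected. The forecaster reasoned that the fluorine atoms would calm the carbene and that a triple bond would be a reluctant partner, so the climb should need real activation. The forecaster reasoned that the tertiary group on C4 would lean the carbene toward C9, so C8-C9 should form ahead of C8-C4. It thought that no discrete intermediate could form, so the path should run in one stage through a single saddle point. It judged that the forming bonds would still be long and that the alkyne would have begun to bend at the transition state, so that point should be central.

Now you can set the calculation beside all this. Unless something else is named, an energy here is an electronic energy at B3LYP-D3(BJ)/def2-SVP in the gas phase, and a barrier is counted from the complex of the two partners. Charges are IAO charges and bond orders are Wiberg bond orders in the IAO basis.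

Take C8 and its distances to C9 and C4: at 26% of the stretch of the path in which the bonds change the electronic energy at B3LYP-D3(BJ)/def2-SVP in the gas phase is 7.5 kcal/mol above the complex of the two partners, with C8-C9 at 2.67 Å (bond order 0.16), C8-C4 at 2.28 Å (0.16).

Where does the transition state lie? The transition state lies at 43% of the stretch of the path in which the bonds change. The blind forecast that the transition state would be central does not hold: judged by how far the bond changes have come at the transition state, 36% on average (under 40% early, over 60% late), the transition state is early; the per cent of the stretch says where it lies on the way, which is another measure.

How high is the transition state? The calculation gives a barrier of 14.6 kcal/mol in electronic energy above the complex of the two partners at ωB97M-V/def2-TZVP//B3LYP-D3(BJ)/def2-SVP in the gas phase. The path itself has a barrier of 9.7 kcal/mol in electronic energy above the complex of the two partners at B3LYP-D3(BJ)/def2-SVP in the gas phase. The blind forecast of 12.0 kcal/mol for the barrier in electronic energy above the complex of the two partners at B3LYP-D3(BJ)/def2-SVP in the gas phase was 2.3 kcal/mol too high.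

For the two bonds at C8, C8-C9 is half changed at 54% of the stretch of the path in which the bonds change, and C8-C4 is half changed at 48% of that stretch. The blind forecast that C8-C9 would change before C8-C4 along the path has the numbers leaning against it: they put C8-C4 ahead, though not by enough on every measure for a firm call. As for the shape of the path, the forecast that the path would run in one stage holds: along the path the bonds change in one stage.

Past the transition state, look again at C8, C9 and C4: at 98% of the stretch of the path in which the bonds change the electronic energy at B3LYP-D3(BJ)/def2-SVP in the gas phase is 24.7 kcal/mol below the complex of the two partners, with C8-C9 at 1.73 Å (bond order 0.86), C8-C4 at 1.42 Å (1.04).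

At 98% of that stretch the path is not yet at its end: the energy there lies 29.0 kcal/mol above the minimum at the product end of the path. The whole step comes to a reaction energy of -53.7 kcal/mol in electronic energy between the minima at the two ends of the path at B3LYP-D3(BJ)/def2-SVP in the gas phase.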